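`C/[N:2]=[CH:9]/[C:3](C1CCC1)=[C:6](/C)[CH3:5]>>C[NH:2]/[CH:9]=[C:3](/C1CCC1)[C:6](C)=[CH2:5]`

`C/[N:2]=[CH:9]/[C:3]([N+](=O)[O-])=[C:6](/C)[CH3:5]>>C[NH:2]/[CH:9]=[C:3](/[N+](=O)[O-])[C:6](C)=[CH2:5]`

The two reactions drawn here belong to one class: read from left to right, each is a [1,5] sigmatropic shift of hydrogen from a methyl group, cis to the imine carbon and facing the lone pair of nitrogen, to the nitrogen of a 1-azadiene, giving a dienamine.

In both the cyclobutyl member and the nitro member the reacting frame is one chain of five heavy atoms: N2, C9, C3, C6 and C5. N2 carries a methyl group and is double-bonded to C9, which bears one hydrogen; C9 is joined by a single bond to C3, and C3 is double-bonded to C6. C6 carries two methyl groups, and one of them, C5, bears the migrating H5. The H5-N2 bond forms and the H5-C5 bond breaks. C5-C6 rises to a double bond and C3-C9 rises to a double bond, while C6-C3 drops to a single bond and C9-N2 drops to a single bond. The one group that is changed sits on C3, the middle atom of the chain, which is bonded to C9 and C6 and is an end of neither H5-N2 nor H5-C5. In the cyclobutyl member this group is a four-membered carbon ring joined through one ring carbon; in the nitro member it is joined through its nitrogen, which bears a formal positive charge, with a formal negative charge on one oxygen. Each product is a dienamine whose N2 carries the former H5 and its methyl group, with C5 as a methylene end and the group still on C3.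

Each structure is optimised at B3LYP-D3(BJ)/def2-SVP, and the harmonic frequencies are computed on it at the same level; a gap is called only where it is larger than 1.0 kcal/mol; either member's barrier starts from the reactant at its lowest located minimum; the numbers compared are barriers at B3LYP-D3(BJ)/def2-SVP in the gas phase; 298.15 K and 1 atm, ideal gas, are the conditions of the free energies.

In electronic energy one finds a barrier of 23.8 kcal/mol for the cyclobutyl member and of 19.9 kcal/mol for the nitro member; the gap is 3.9 kcal/mol, and the lower barrier is the nitro member's.

In free energy the barrier is 22.3 kcal/mol for the cyclobutyl member and 18.8 kcal/mol for the nitro member, a gap of 3.5 kcal/mol with the nitro member as the lower.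

The change from electronic energy to free energy moves the cyclobutyl member's barrier by -1.5 kcal/mol and the nitro member's by -1.1 kcal/mol; the nitro member's barrier less the cyclobutyl member's makes a gap of -3.9 kcal/mol before the change and of -3.5 kcal/mol after, a move of 0.4 kcal/mol.

Among 59 counted pairs that 47 reactions of the class form, the median size of a barrier's move is 1.9 kcal/mol, that of a gap's move 0.4 kcal/mol; 0.9 kcal/mol or less holds for eight of ten gaps; the order that is called in electronic energy, in 44 pairs, stands in free energy in 44, is turned round in none and is too close to call in none; this pair is one of those counted.

Should a further pair of this class come up, the estimate of the gap in free energy is the gap in electronic energy, to within 0.9 kcal/mol in eight cases of ten; a barrier by itself moves by 1.9 kcal/mol in the median, at least twice as far as a gap (0.4 kcal/mol); the 0.9 kcal/mol comes from the spread of the gaps' moves and holds nothing of the error of the harmonic treatment.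

Here the gap moves by 0.4 kcal/mol and so lies within the 0.9 kcal/mol that eight of ten keep; the pair's order holds: the nitro member has the lower barrier in electronic energy and in free energy.

How often such an estimate holds was counted on some computed cases of the class; for further cases it may hold less often.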